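Two small molecules meet in this step. In `C=[C:5](C)[NH:1]N` the reacting carbon C5 carries a methylene end through a double bond, a methyl group and N1, and N1 bears one hydrogen and an amino group. In `N[CH:7]=[O:2]` the carbon C7 holds one hydrogen, an amino group and the doubly bonded O2. Set beside the product `C=[C:5](C)[O:2][CH:7](N)[NH:1]N`, the drawn structures show what has to change: N1-C7 forms, C5-O2 forms and N1-C5 breaks, while C7-O2 drops to a single bond. The methylene end and the methyl group stay on C5, and C7 keeps its amino group and its hydrogen. At the saddle point the reacting atoms N1, C5, O2 and C7 form a ring of four atoms.

That saddle point and the minima on both sides were optimised at B3LYP-D3(BJ)/def2-SVP in the gas phase; M06-2X/def2-TZVP and ωB97M-V/def2-TZVP enter as single points on those geometries. Two questions are open. How high does the saddle point stand above the separated molecules? And how far does that number differ from level to level?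

Energies are given in electronic energy at B3LYP-D3(BJ)/def2-SVP in the gas phase, unless something else is named, and a barrier is counted from the separated molecules. The calculation finds a barrier in electronic energy above the separated molecules at B3LYP-D3(BJ)/def2-SVP in the gas phase that comes to 61.3 kcal/mol. A single point on the same structures yields a barrier in electronic energy above the separated molecules at M06-2X/def2-TZVP//B3LYP-D3(BJ)/def2-SVP in the gas phase that comes to 62.8 kcal/mol. The second single point comes out as a barrier in electronic energy above the separated molecules at ωB97M-V/def2-TZVP//B3LYP-D3(BJ)/def2-SVP in the gas phase that comes to 61.4 kcal/mol.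

Now the shifts, in the same order. Set against B3LYP-D3(BJ)/def2-SVP, M06-2X/def2-TZVP//B3LYP-D3(BJ)/def2-SVP raises the barrier, counted from the separated molecules, by 1.6 kcal/mol, both in electronic energy in the gas phase. For the remaining level, set against B3LYP-D3(BJ)/def2-SVP, ωB97M-V/def2-TZVP//B3LYP-D3(BJ)/def2-SVP moves the barrier, counted from the separated molecules, by 0.2 kcal/mol, which counts as about the same, both in electronic energy in the gas phase.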